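`COC(OC)c1ccc([C:8]2=[CH:4][C:9](=[O:7])[C:6](=[O:10])[O:1]2)cc1`

Two bonds have to break in this step, O1-C6 and C6-C9, and the drawing asks for no new bond: `COC(OC)c1ccc([C:8]2=[CH:4][C:9](=[O:7])[C:6](=[O:10])[O:1]2)cc1>>COC(OC)c1ccc([C:8]([CH:4]=[C:9]=[O:7])=[O:1])cc1.[C-:6]#[O+:10]`. The step drawn here, read from left to right, is a loss of carbon monoxide from a furan-2,3-dione to an alpha-oxoketene.

What holds C6 in the reactant? In the five-membered ring, C6 is bonded to O1 and to C9, and it carries O10 as a carbonyl oxygen; the other ring atoms are C8 and C4. Both of the ring bonds at C6 have to go, and then C6 and O10 leave as carbon monoxide. What remains is an open chain from O1 through C8 and C4 to C9 and O7, with the substituted benzene ring still on C8. In that chain O1-C8 rises to a double bond, C9-C4 rises to a double bond, and C4-C8 drops to a single bond; in the carbon monoxide, C6-O10 rises to a triple bond.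

Where do the geometries of this step come from? The saddle point and the minima on both sides were optimised at B3LYP-D3(BJ)/def2-SVP, and each other level named below is a single point on those geometries. Energies are given in electronic energy at B3LYP-D3(BJ)/def2-SVP in the gas phase, unless something else is named, and a barrier is counted from the reactant at its lowest located minimum. Three questions stay open: how far does the barrier differ from level to level, how high does it stand at each, and what does the reaction energy come to?

Begin with the differences, and begin on the same basis set. Going from B3LYP-D3(BJ)/def2-SVP to B3LYP/def2-SVP//B3LYP-D3(BJ)/def2-SVP, in electronic energy in the gas phase, moves the barrier, counted from the reactant at its lowest located minimum, by 0.3 kcal/mol, which counts as about the same.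

Two further levels come next, each with a name and a basis set of its own. For one of them, going from B3LYP-D3(BJ)/def2-SVP to M06-2X/6-311+G(d,p)//B3LYP-D3(BJ)/def2-SVP, in electronic energy in the gas phase, moves the barrier, counted from the reactant at its lowest located minimum, by 0.1 kcal/mol, which counts as about the same. For the other, going from B3LYP-D3(BJ)/def2-SVP to ωB97M-V/def2-TZVP//B3LYP-D3(BJ)/def2-SVP, in electronic energy in the gas phase, moves the barrier, counted from the reactant at its lowest located minimum, by 0.3 kcal/mol, which counts as about the same.

Two levels then remain, with one name on two basis sets. For the first of them, going from B3LYP-D3(BJ)/def2-SVP to ωB97X-D/6-311+G(d,p)//B3LYP-D3(BJ)/def2-SVP, in electronic energy in the gas phase, moves the barrier, counted from the reactant at its lowest located minimum, by 1.0 kcal/mol, which counts as about the same. For the second, going from B3LYP-D3(BJ)/def2-SVP to ωB97X-D/def2-TZVP//B3LYP-D3(BJ)/def2-SVP, in electronic energy in the gas phase, raises the barrier, counted from the reactant at its lowest located minimum, by 1.7 kcal/mol.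

With the differences settled, how high is the barrier itself? With the saddle point and the minima on both sides kept as optimised at B3LYP-D3(BJ)/def2-SVP, the barrier in electronic energy above the reactant at its lowest located minimum in the gas phase comes to 28.7 kcal/mol at B3LYP-D3(BJ)/def2-SVP, 29.0 kcal/mol at B3LYP/def2-SVP, 28.7 kcal/mol at M06-2X/6-311+G(d,p), 28.4 kcal/mol at ωB97M-V/def2-TZVP, 29.7 kcal/mol at ωB97X-D/6-311+G(d,p) and 30.4 kcal/mol at ωB97X-D/def2-TZVP.

What remains is the energy of the whole step: how does the reactant stand against the open chain and carbon monoxide on the right of the drawing? Here the calculation arrives at a reaction energy of 22.8 kcal/mol in electronic energy between the separate, relaxed molecules of the two sides at B3LYP-D3(BJ)/def2-SVP in the gas phase. Next to it stands a reaction energy of 19.8 kcal/mol in electronic energy between the separate, relaxed molecules of the two sides at B3LYP/def2-SVP//B3LYP-D3(BJ)/def2-SVP in the gas phase. The two levels with names of their own come to a reaction energy of 14.3 kcal/mol in electronic energy between the separate, relaxed molecules of the two sides at M06-2X/6-311+G(d,p)//B3LYP-D3(BJ)/def2-SVP in the gas phase and a reaction energy of 14.7 kcal/mol in electronic energy between the separate, relaxed molecules of the two sides at ωB97M-V/def2-TZVP//B3LYP-D3(BJ)/def2-SVP in the gas phase. The pair with one name on two basis sets comes to a reaction energy of 16.3 kcal/mol in electronic energy between the separate, relaxed molecules of the two sides at ωB97X-D/6-311+G(d,p)//B3LYP-D3(BJ)/def2-SVP in the gas phase and a reaction energy of 16.9 kcal/mol in electronic energy between the separate, relaxed molecules of the two sides at ωB97X-D/def2-TZVP//B3LYP-D3(BJ)/def2-SVP in the gas phase.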